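`CC(=O)[CH:2]=[N+:1]=[N-:4].CC[C:9](C)=[CH2:3]`

Notes on this one, starting from the groups on the reacting atoms. C2 carries an acetyl group and one hydrogen, and it is double-bonded to N1. N1 is double-bonded in turn to N4, the end of the diazo unit. The whole molecule is `CC(=O)[CH:2]=[N+:1]=[N-:4]`, with the formal plus charge on N1 and the formal minus charge on N4. The carbonyl carbon of the acetyl group is bonded directly to C2, so the carbonyl stands next to a reacting atom.

The partner is the alkene `CC[C:9](C)=[CH2:3]`. Its double bond runs between C3 and C9. C3 is a bare methylene end with two hydrogens. C9 has no hydrogen and carries a methyl group and an ethyl group.

The whole change, with labels: `CC(=O)[CH:2]=[N+:1]=[N-:4].CC[C:9](C)=[CH2:3]>>CC[C@@:9]1(C)[N:4]=[N:1][C@@H:2](C(C)=O)[CH2:3]1`. In this one step, C2-C3 forms, N4-C9 forms, C2-N1 drops to a single bond, and C3-C9 drops to a single bond. Between N1 and N4 the drawings show a double bond on both sides, and the formal charges of the diazo unit are absent from the product. At the transition state the reacting atoms form a ring of five atoms, and the carbonyl of the acetyl group is s-trans to the C2-N1 bond.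

The product is `CC[C@@:9]1(C)[N:4]=[N:1][C@@H:2](C(C)=O)[CH2:3]1`. Its ring has five atoms, in the order C9, N4, N1, C2, C3. The acetyl group and the hydrogen stay on C2, which now sits between N1 and C3. The methyl and ethyl groups stay on C9, which sits between N4 and C3. C3 is now the ring methylene, joining C2 and C9. N1 and N4 carry no substituent. As drawn, C2 and C9 are both stereocentres in the product, and neither reactant has one.

A card of this reaction's class is counted over 55 reactions that we have computed ourselves, each with a path that joins its two ends; each is, as drawn, a 1,3-dipolar cycloaddition of a diazo compound to an alkene; all of them are computed here along the path that bonds the substituted carbon of the alkene to the nitrogen end of the dipole, pair a diazo compound with a 1,1-disubstituted alkene, and vary in the group on the diazo carbon and in the second group on the carbon that bears a methyl group. Energies are electronic energies at ωB97M-V/def2-TZVP//B3LYP-D3(BJ)/def2-SVP in the gas phase; a barrier counts from the separated molecules. On the card the middle eight tenths of the barriers run from 11.4 kcal/mol to 22.4 kcal/mol, around a median of 16.9 kcal/mol. As an estimate for a member left out, the median of the others has a mean absolute error of 3.8 kcal/mol; for 31% of the members it lies within two kcal/mol. Left out in its turn, this reaction is given 16.7 kcal/mol. Computed for this reaction itself, the barrier is 20.1 kcal/mol. This barrier lies inside the span in which eight of ten of the card's barriers lie. The estimate came out 3.4 kcal/mol too low, a miss about as large as the card's mean error of 3.8 kcal/mol. At the saddle point, for C2-C3 the card's middle eight tenths run from 2.11 Å to 2.24 Å, the card's estimate is 2.19 Å, the calculated length 2.23 Å; for N4-C9 the card's middle eight tenths run from 2.21 Å to 2.47 Å, the card's estimate is 2.33 Å, the calculated length 2.22 Å. Judged by how far the bond changes have come, the transition state is early.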